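`F[C:6]F.COC(=O)[C:4](Br)=[CH2:1]`

Let us start with what is on the board. C6 is the carbene carbon, and it carries two fluorines and nothing else. C4 is one end of a carbon-carbon double bond, and it carries a bromine and the ester group. C1 is the other end of that double bond, a methylene end with two hydrogens. The step as drawn is `F[C:6]F.COC(=O)[C:4](Br)=[CH2:1]>>COC(=O)[C@:4]1(Br)[C:6](F)(F)[CH2:1]1`. The step drawn here, read from left to right, is an addition of a singlet carbene to an alkene (cyclopropanation).

Reading across the arrow, two bonds form, C6-C1 and C6-C4, and C1-C4 drops to a single bond. C6 ends up joined to both carbons of the old double bond, so a ring closes. The drawn product holds a three-membered ring, with the two fluorines on one ring carbon, the bromine and the ester group on a second, and two hydrogens on the third. Two things stay open from the drawing alone, the place of the transition state and the order in which the bonds change, and we take them up as we walk along the path.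

The setting, unless another is named: electronic energy, B3LYP-D3(BJ)/def2-SVP, the gas phase, with a barrier measured from the complex of the two partners. The bond orders are of Wiberg's kind, in the IAO basis.

We put C6 on the board with its distances to C1 and C4. At 2% of the stretch of the path in which the bonds change, the electronic energy at B3LYP-D3(BJ)/def2-SVP in the gas phase is 0.9 kcal/mol above the complex of the two partners, with C6-C1 at 2.57 Å (bond order 0.09), C6-C4 at 2.96 Å (0.06).

Where does the transition state lie? 30% of the stretch of the path in which the bonds change lies before the transition state. How far have the two forming bonds come at that saddle point? At the transition state the two forming bonds stand, on average, at 30% of their change in bond order; under 40% counts as early and over 60% as late, so it is early; the per cent of the stretch measures something else, the place on the way. How high is the saddle point? The calculation gives a 3.0 kcal/mol barrier at B3LYP-D3(BJ)/def2-SVP in the gas phase, in electronic energy, above the complex of the two partners. Beside it stands an 8.6 kcal/mol barrier at ωB97M-V/def2-TZVP//B3LYP-D3(BJ)/def2-SVP in the gas phase, in electronic energy, above the complex of the two partners.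

Now the two bonds at C6. Do C6-C1 and C6-C4 change together or one after the other? Along the path C6-C1 changes before C6-C4. Along the path the bonds change in one stage. How far along the stretch has each of them made half of its change? C6-C1 has made half of its change by 37% of the stretch of the path in which the bonds change, and C6-C4 has made half of its change by 57% of that stretch.

We go back to C6, with C1 and C4 beside it. At 50% of the stretch of the path in which the bonds change, the electronic energy at B3LYP-D3(BJ)/def2-SVP in the gas phase is 2.8 kcal/mol below the complex of the two partners, with C6-C1 at 1.72 Å (bond order 0.76), C6-C4 at 2.46 Å (0.42). The path goes on beyond the point at 50% of that stretch: the energy there is still 44.9 kcal/mol above the minimum at the product end of the path. Over the whole step, the calculation gives a -47.7 kcal/mol reaction energy at B3LYP-D3(BJ)/def2-SVP in the gas phase, in electronic energy, between the minima at the two ends of the path.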